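Methyl member: `C=CC[N+:5](=[CH2:9])[O-:2].C[C:4]#[CH:7]>>C=CC[N:5]1[CH2:9][C:4](C)=[CH:7][O:2]1`. Hydroxymethyl member: `C=CC[N+:5](=[CH2:9])[O-:2].OC[C:4]#[CH:7]>>C=CC[N:5]1[CH2:9][C:4](CO)=[CH:7][O:2]1`.

The pair shown is made of two reactions of a single class: from left to right as drawn, a 1,3-dipolar cycloaddition of a nitrone to an alkyne each time.

Same in both: the left-hand side holds the nitrone `C=CC[N+:5](=[CH2:9])[O-:2]`, where N5 carries an allyl chain, a double bond to the methylene carbon C9 and a positive formal charge, and O2 on N5 carries a negative one. Its partner is a terminal alkyne with a triple bond between C4 and C7, and C7 is the end that bears hydrogen. The right-hand side is one neutral molecule with a ring of five atoms, running N5, C9, C4, C7, O2 and back to N5. It has two bonds that the left-hand side lacks: C9-C4 and O2-C7. C9-N5 drops to a single bond, and C4-C7 drops to a double bond. The one changed group sits on C4. In the methyl member it is a methyl group, with `[CH:7]#[C:4]C` on the left and `C=CC[N:5]1[CH2:9][C:4](C)=[CH:7][O:2]1` on the right; in the hydroxymethyl member it is a hydroxymethyl group, with `[CH:7]#[C:4]CO` and `C=CC[N:5]1[CH2:9][C:4](CO)=[CH:7][O:2]1`. On both sides the group stands directly on an atom whose bonds change: on the alkyne carbon at the left, on the ring carbon joined to C9 and C7 at the right. The hydroxyl oxygen of the hydroxymethyl group is one carbon away from C4.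

Both reaction energies are defined alike: the difference between the separate, relaxed molecules of the two sides, with the left-hand side subtracted; what is compared throughout is the electronic reaction energy in the gas phase; which member has the lower, that is the more negative, reaction energy is said only for differences above 1.0 kcal/mol; the four numbers rest on the structures optimised at B3LYP-D3(BJ)/def2-SVP. The methyl member has a reaction energy of -49.0 kcal/mol at B3LYP-D3(BJ)/def2-SVP, the hydroxymethyl member one of -53.4 kcal/mol; the difference comes to 4.4 kcal/mol, and the lower value belongs to the hydroxymethyl member. At ωB97M-V/def2-TZVP the reaction energy of the methyl member is -48.8 kcal/mol and that of the hydroxymethyl member -52.8 kcal/mol: the hydroxymethyl member is lower in reaction energy by 4.0 kcal/mol. Run the hydroxymethyl member's reaction forwards and the methyl member's backwards, on paper: the energy of that exchange is the hydroxymethyl member's reaction energy less the methyl member's. As the level changes, the methyl member's reaction energy shifts by +0.2 kcal/mol, the hydroxymethyl member's by +0.6 kcal/mol; the difference between the two changes by 0.4 kcal/mol, from -4.4 kcal/mol to -4.0 kcal/mol. For 293 pairs from 297 reactions of the class, one reaction energy shifts by 0.9 kcal/mol and a pair's difference by 0.7 kcal/mol (median sizes); in eight pairs out of ten the difference changes by 1.9 kcal/mol at most; for the 188 pairs that can be ranked at B3LYP-D3(BJ)/def2-SVP, the ranking at ωB97M-V/def2-TZVP is the same in 174, reversed in none and too close to call in 14; this pair was itself counted. If a further pair from the class is to be judged, take the difference at ωB97M-V/def2-TZVP to be its value at B3LYP-D3(BJ)/def2-SVP: within 1.9 kcal/mol of that value eight times out of ten; the ranking is kept in 174 of 188 ranked pairs; single reaction energies are shifted more, but less than twice as much: 0.9 kcal/mol against 0.7 kcal/mol in the median; agreement between the two settings is counted; the accuracy of either level is a separate matter. Carried over unchanged, this pair's difference would be off by 0.4 kcal/mol, within the 1.9 kcal/mol allowed; the hydroxymethyl member stays the lower member, at B3LYP-D3(BJ)/def2-SVP and at ωB97M-V/def2-TZVP.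

How often such an estimate holds was counted on some computed cases of the class; for further cases it may hold less often.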